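The question is how high the barrier of the step `O=[C:9]=[C:4](Cl)Cl.N#CC[C:1]#[C:5]C(F)(F)F>>N#CC[C:1]1=[C:5](C(F)(F)F)[C:4](Cl)(Cl)[C:9]1=O` comes out, and how far that number differs from one level of theory to the next.

The bonds to be made are C4-C5 and C9-C1. As drawn, no bond has to be broken outright, but C4-C9 drops to a single bond and the triple bond C1-C5 becomes a double bond. In the ketene `O=[C:9]=[C:4](Cl)Cl`, C9 carries the oxygen and C4 the two chlorine atoms. In the alkyne `N#CC[C:1]#[C:5]C(F)(F)F`, C1 carries the cyanomethyl group and C5 the trifluoromethyl group. The new bonds link C4 to C5 and C9 to C1, so C1, C5, C4 and C9 make up a four-membered ring in the product `N#CC[C:1]1=[C:5](C(F)(F)F)[C:4](Cl)(Cl)[C:9]1=O`. The oxygen stays on C9, and both chlorine atoms stay on C4.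

The step drawn here, read from left to right, is a [2+2] cycloaddition of a ketene with an alkyne to a cyclobutenone.

The structures of this step were found at B3LYP-D3(BJ)/def2-SVP: the saddle point and the minima on both sides were optimised there, and every other level in this answer is a single point on those structures. Two things remain open. How high does the saddle point stand above the separated molecules at the geometry's own level? And what do the other levels give, taken in turn, first with another basis set, then with other functionals and another basis set?

The level is B3LYP-D3(BJ)/def2-SVP in the gas phase, the energies are given in electronic energy and a barrier is counted from the separated molecules, unless something else is named.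

At the geometry's own level, the calculation gives a barrier of 16.0 kcal/mol in electronic energy above the separated molecules at B3LYP-D3(BJ)/def2-SVP in the gas phase. For the product, the step carries a reaction energy that comes to -58.4 kcal/mol in electronic energy between the separate, relaxed molecules of the two sides at B3LYP-D3(BJ)/def2-SVP in the gas phase.

The next level is B3LYP-D3(BJ)/6-31G(d), a change of basis set alone. This single point yields a barrier of 15.0 kcal/mol in electronic energy above the separated molecules at B3LYP-D3(BJ)/6-31G(d)//B3LYP-D3(BJ)/def2-SVP in the gas phase. Its figure for the product is a reaction energy that comes to -60.0 kcal/mol in electronic energy between the separate, relaxed molecules of the two sides at B3LYP-D3(BJ)/6-31G(d)//B3LYP-D3(BJ)/def2-SVP in the gas phase.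

A different functional and a different basis set come in with M06-2X/def2-TZVP. The calculation now arrives at a barrier of 25.3 kcal/mol in electronic energy above the separated molecules at M06-2X/def2-TZVP//B3LYP-D3(BJ)/def2-SVP in the gas phase. The product comes with a reaction energy that comes to -51.2 kcal/mol in electronic energy between the separate, relaxed molecules of the two sides at M06-2X/def2-TZVP//B3LYP-D3(BJ)/def2-SVP in the gas phase. From B3LYP-D3(BJ)/def2-SVP to M06-2X/def2-TZVP//B3LYP-D3(BJ)/def2-SVP the barrier, counted from the separated molecules, rises by 9.3 kcal/mol; both barriers are in electronic energy in the gas phase.

The remaining single point is ωB97M-V/def2-TZVP. Here the saddle point stands at a barrier of 24.8 kcal/mol in electronic energy above the separated molecules at ωB97M-V/def2-TZVP//B3LYP-D3(BJ)/def2-SVP in the gas phase. For the product, this single point yields a reaction energy that comes to -55.9 kcal/mol in electronic energy between the separate, relaxed molecules of the two sides at ωB97M-V/def2-TZVP//B3LYP-D3(BJ)/def2-SVP in the gas phase. From B3LYP-D3(BJ)/def2-SVP to ωB97M-V/def2-TZVP//B3LYP-D3(BJ)/def2-SVP the barrier, counted from the separated molecules, rises by 8.8 kcal/mol; both barriers are in electronic energy in the gas phase.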